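`C[N+:3](=[CH2:9])[CH-:2]/[C:10](C)=[C:1](/C=O)[CH3:7]`

Two bonds to hydrogen have to change: H7-C9 forms and H7-C7 breaks, in the reaction `C[N+:3](=[CH2:9])[CH-:2]/[C:10](C)=[C:1](/C=O)[CH3:7]>>C[N:3]([CH3:9])/[CH:2]=[C:10](/C)[C:1](C=O)=[CH2:7]`. As drawn, from left to right, this step is a [1,6] shift of hydrogen from a methyl group, cis to the dipole on the far carbon of the vinyl group, to the methylene end of a vinyl azomethine ylide, giving an N-methyl-1-aminodiene. C7 is the methyl carbon on C1, and C9 is the methylene carbon on N3. The atoms between them in the drawn chain are C1, C10, C2 and N3. The drawn bonds along this chain change as well: C7-C1 rises to a double bond, C1-C10 drops to a single bond, C10-C2 rises to a double bond, and N3-C9 drops to a single bond. The formal positive charge on N3 and the formal negative charge on C2 are gone in the product, which is neutral as drawn. The aldehyde group on C1 and the methyl groups on N3 and C10 stay in place.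

How high is the saddle point of this transfer, and what number does each kind of energy assign to that same saddle point? For the numbers of this step, energies are given in electronic energy at ωB97M-V/def2-TZVP//B3LYP-D3(BJ)/def2-SVP in the gas phase and a barrier is counted from the minimum at the reactant end of the path, unless something else is named. The calculation gives a barrier of 7.4 kcal/mol at ωB97M-V/def2-TZVP//B3LYP-D3(BJ)/def2-SVP in the gas phase, in electronic energy, above the minimum at the reactant end of the path. With zero-point energy on top of the electronic energy, the step has a barrier of 5.3 kcal/mol at ωB97M-V/def2-TZVP//B3LYP-D3(BJ)/def2-SVP in the gas phase, in electronic energy with zero-point energy, above the minimum at the reactant end of the path. Enthalpy is the next kind of energy, and there the step shows a barrier of 4.7 kcal/mol at ωB97M-V/def2-TZVP//B3LYP-D3(BJ)/def2-SVP in the gas phase, in enthalpy, above the minimum at the reactant end of the path. The harmonic treatment of free energy yields a barrier of 6.1 kcal/mol at ωB97M-V/def2-TZVP//B3LYP-D3(BJ)/def2-SVP in the gas phase, in free energy (harmonic, 1 atm), above the minimum at the reactant end of the path. Treating the low modes after Grimme yields a barrier of 5.9 kcal/mol at ωB97M-V/def2-TZVP//B3LYP-D3(BJ)/def2-SVP in the gas phase, in free energy (low modes after Grimme, 1 atm), above the minimum at the reactant end of the path. The standard state of a free energy is the reference pressure or concentration assigned to each species, and for a dissolved species that reference is a molar concentration. On the molar standard state, the harmonic treatment gives a barrier of 6.1 kcal/mol at ωB97M-V/def2-TZVP//B3LYP-D3(BJ)/def2-SVP in the gas phase, in free energy (harmonic, 1 M), above the minimum at the reactant end of the path. The treatment after Grimme on that standard state gives a barrier of 5.9 kcal/mol at ωB97M-V/def2-TZVP//B3LYP-D3(BJ)/def2-SVP in the gas phase, in free energy (low modes after Grimme, 1 M), above the minimum at the reactant end of the path.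

The path ends at the neutral diene `C=C(C=O)/C(C)=C\N(C)C`. The step has a reaction energy of -13.7 kcal/mol at B3LYP-D3(BJ)/def2-SVP in the gas phase, in electronic energy, between the minima at the two ends of the path. The step also shows a reaction energy of -18.2 kcal/mol at ωB97M-V/def2-TZVP//B3LYP-D3(BJ)/def2-SVP in the gas phase, in electronic energy, between the minima at the two ends of the path.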